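The question asks which bonds change in the step `COC[C:7](=[O:3])[CH2:4][B:8](OC)OC>>COC[C:7]([O:3][B:8](OC)OC)=[CH2:4]` and what the calculation gives for its barrier. The reactant `COC[C:7](=[O:3])[CH2:4][B:8](OC)OC` is an open chain with no ring in it. Its carbonyl carbon C7 carries the double-bonded oxygen O3, a methoxymethyl group on one side and the methylene carbon C4 on the other. C4 bears two hydrogens and links C7 to the boron atom B8. B8 has three neighbours: C4 and the oxygens of two methoxy groups. As drawn, both methoxy groups remain on boron through the step, and the methoxymethyl group remains on C7. As drawn, from left to right, this step is a 1,3-shift of boron from carbon to oxygen in an alpha-boryl ketone.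

The drawn chain runs O3, C7, C4, B8, so oxygen and boron stand at its two ends in the reactant. Four bonds change, all among these four atoms. B8-C4 breaks. B8-O3 forms, joining the boron to the carbonyl oxygen. C4-C7 rises to a double bond. C7-O3 drops to a single bond. Reactant and product hold the same atoms, and neither bears a formal charge. In the product `COC[C:7]([O:3][B:8](OC)OC)=[CH2:4]`, C4 is a methylene end with its two hydrogens and no boron on it, while C7 bears the methoxymethyl group, the double bond and O3. O3 now bridges C7 and B8, and B8 has three oxygen neighbours and no carbon.

Counted from the reactant at its lowest located minimum: electronic energies, gas phase, geometries from B3LYP-D3(BJ)/def2-SVP throughout. This step's barrier reads 26.4 kcal/mol at M06-2X/def2-TZVP and 27.4 kcal/mol at ωB97M-V/def2-TZVP, a move by +1.0 kcal/mol. For that change the class's median is +0.5 kcal/mol over 64 steps computed alike; eight of ten lie between +0.1 kcal/mol and +1.0 kcal/mol; this step lies at the upper edge of that span. A small median move, +0.5 kcal/mol: what counts on a next step of this class computed alike is the allowance, 0.5 kcal/mol around the barrier at M06-2X/def2-TZVP with the median added: it held in eight of ten or more of these steps. On this step itself 26.4 kcal/mol with the median added gives 26.9 kcal/mol, 0.5 kcal/mol from the 27.4 kcal/mol at ωB97M-V/def2-TZVP: within that allowance; with nothing added the two barriers lie 1.0 kcal/mol apart; this step is one of the 64 steps counted.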